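Start with what sits on and next to the reacting atoms in `COC(=O)[C@@H:3](C)[C:9](=O)[CH:8]=[N+:6]=[N-:1]>>COC(=O)[C@@H:3](C)[CH:8]=[C:9]=O.[N:6]#[N:1]`. The step drawn here, read from left to right, is a Wolff rearrangement.

C3 is a stereocentre carrying a hydrogen, a methyl group and a methyl ester group, and its fourth bond goes to C9. C9 is a ketone carbon: it holds a doubly bonded oxygen and sits between C3 and C8. C8 holds one hydrogen and the diazo group, with N6 bonded to it and N1 at the end of the chain. As drawn, N6 carries the formal plus charge and N1 the formal minus charge, and the molecule as a whole is neutral. The methyl ester group and the methyl group stay on C3 on both sides of the arrow.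

Now the bonds that change. C3-C9 breaks and C3-C8 forms, so the carbon bearing the ester and the methyl group ends up on the neighbouring carbon of the chain. C8-N6 breaks, and the two nitrogens leave as dinitrogen, `[N:6]#[N:1]`, with N6-N1 drawn as a triple bond where the left side has a double bond, and with no formal charge on either nitrogen. C9-C8 rises to a double bond. The organic product `COC(=O)[C@@H:3](C)[CH:8]=[C:9]=O` is a ketene: C9 now bears its oxygen and C8 through double bonds, and C8 bears C3 and its hydrogen. C3 is still a stereocentre, drawn with the same sense on both sides, and C8 takes the place that C9 held on it.

Barriers from the reactant at its lowest located minimum, in electronic energy, in the gas phase, on geometries optimised at B3LYP-D3(BJ)/def2-SVP. 40.9 kcal/mol at M06-2X/def2-TZVP, 36.9 kcal/mol at ωB97M-V/def2-TZVP: this step's barrier moves by -4.0 kcal/mol between the two. Eight of ten of the 101 steps of its class computed alike show a move between -4.3 kcal/mol and -3.7 kcal/mol, with a median of -4.0 kcal/mol: this step lies inside that span. What to allow for on a next step of this class computed alike: 0.3 kcal/mol around the barrier at M06-2X/def2-TZVP with the class's median added, as in eight of ten or more of these steps. For this step the sum is 36.9 kcal/mol and the barrier at ωB97M-V/def2-TZVP 36.9 kcal/mol: 0.0 kcal/mol apart, within the allowance; with nothing added the two barriers lie 4.0 kcal/mol apart; this step is itself among the 101 steps counted.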